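The first look goes to the drawing: `c1coc(-[c:8]2[n:4][n:10][cH:7][n:2][n:9]2)c1.C[C:3]#[CH:5]>>C[C:3]1=[CH:5][C@H:7]2[N:10]=[N:4][C@:8]1(c1ccco1)[N:9]=[N:2]2`. The forecaster thought at once of a single transition state in which C7 and C8 of the ring would bond to the two carbons of the triple bond. As drawn, from left to right, this step is a Diels-Alder reaction of an azine with an alkyne. Partner A is `c1coc(-[c:8]2[n:4][n:10][cH:7][n:2][n:9]2)c1`, which bears N2, N4, C7, C8, N9 and N10, and partner B is `[CH:5]#[C:3]C`, which bears C3 and C5.

The drawing itself tells a good deal. The six-membered ring holds four nitrogens, and C7 and C8 stand opposite each other across it. C7 carries only hydrogen, while C8 carries the furan ring. C3 carries the methyl group, and C5 is the terminal carbon. Two bonds form, C8-C3 and C7-C5, and none is drawn as breaking. In the product, two nitrogen bridges span C7 and C8, and N4-N10 and N9-N2 are drawn as double bonds. The triple bond C3-C5 is drawn as a double bond in the product.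

The forecaster reasoned that the furan ring would push electrons into the six-membered ring and weaken C8 as an acceptor. It concluded that C7 would be the more electrophilic end. The methyl group was thought to enrich the triple bond and give C5 the larger nucleophilic coefficient. The forecaster inferred that C7-C5 would be the bond further along. It expected C8-C3 to trail, also because methyl and furan meet there. An uneven geometry should follow, with a separate length guessed for each bond.

For the barrier, the forecaster judged that alkynes would be poorer partners than strained or electron-rich alkenes. It reasoned that partner A would have no withdrawing groups to help it. The loss of translational and rotational freedom was thought to add a further cost in free energy. It pictured both bonds as clearly forming and the ring as only partly pyramidalized, and it concluded that the transition state would sit neither very early nor late.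

Now the optimised structure, beginning at the unsubstituted end of the ring. There the calculation has C7-C5 at 1.99 Å at the transition state. The forecast of 2.15 Å for C7-C5 was 0.16 Å too long. The other new bond comes next, at the carbon bearing the furan ring, with C8-C3 at 2.43 Å. The forecast of 2.45 Å for C8-C3 was 0.02 Å too long, which counts as a hit. At the transition state, C8-C3 is less advanced than C7-C5. The finished product carries C8-C3 at 1.51 Å at the product end of the path and C7-C5 at 1.48 Å.

How far have the bonds come? Here charges are IAO charges and bond orders are Wiberg bond orders in the IAO basis, at B3LYP-D3(BJ)/def2-SVP. The two new bonds show a C8-C3 bond order of 0.22 at the transition state and a C7-C5 bond order of 0.42. C8-C3 has covered 22% of the way to its product bond order, and C7-C5 has covered 40% of the way to its product bond order. The two forming bonds have made 31% of their change in bond order on average. The blind forecast that the transition state would be central does not hold: the transition state is early.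

The old ring moves with them. Its nitrogen links show an N9-N2 bond order of 1.60 at the transition state and an N4-N10 bond order of 1.60. Its carbon-nitrogen links at C8 show a C8-N9 bond order of 1.24 and a C8-N4 bond order of 1.24. The old triple bond shows a C3-C5 bond order of 2.44. The path has a single stage.

What about the electrons? Partner A has the HOMO of partner A at -6.4 eV at B3LYP-D3(BJ)/def2-SVP and the LUMO of partner A at -2.9 eV at B3LYP-D3(BJ)/def2-SVP. Partner B has the HOMO of partner B at -7.3 eV at B3LYP-D3(BJ)/def2-SVP and the LUMO of partner B at 1.3 eV at B3LYP-D3(BJ)/def2-SVP. The gap from the HOMO of partner A to the LUMO of partner B at B3LYP-D3(BJ)/def2-SVP, 7.7 eV, is larger than the gap from the HOMO of partner B to the LUMO of partner A at B3LYP-D3(BJ)/def2-SVP, 4.4 eV. Partner A has taken up 0.12 e of charge at the transition state, and partner B has given up 0.12 e of charge at the transition state.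

Energy is the last question. Energies are given in free energy (low modes after Grimme, 1 M) at ωB97M-V/def2-TZVP//B3LYP-D3(BJ)/def2-SVP in the gas phase and a barrier is counted from the complex of the two partners, unless something else is named. Across the whole step the calculation has a -26.8 kcal/mol reaction energy between the minima at the two ends of the path, in free energy (low modes after Grimme, 1 M) at ωB97M-V/def2-TZVP//B3LYP-D3(BJ)/def2-SVP in the gas phase. Getting each partner into its transition-state shape carries a price. The electronic distortion energy of partner A at B3LYP-D3(BJ)/def2-SVP in the gas phase, 18.2 kcal/mol, is larger than that of partner B, 11.5 kcal/mol. The 18.2 kcal/mol of electronic energy to distort partner A, the 11.5 kcal/mol of electronic energy to distort partner B and the electronic interaction energy of -16.3 kcal/mol between them add up to the barrier of 13.4 kcal/mol in electronic energy above the separated molecules at B3LYP-D3(BJ)/def2-SVP in the gas phase. For the climb itself, the calculation gives a barrier of 25.4 kcal/mol above the complex of the two partners, in free energy (low modes after Grimme, 1 M) at ωB97M-V/def2-TZVP//B3LYP-D3(BJ)/def2-SVP in the gas phase. The blind forecast of 26.0 kcal/mol for the barrier in free energy (low modes after Grimme, 1 M) above the complex of the two partners at ωB97M-V/def2-TZVP//B3LYP-D3(BJ)/def2-SVP in the gas phase was 0.6 kcal/mol too high, which counts as a hit.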